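For `O[CH:7]=[O:4].C#[C:8][C:1](C)=O>>C#[C:8][CH:7](O)[O:4][C:1](C)=O`, which bonds have to be made and broken, and what barrier does the calculation give?

C7-C8 and C1-O4 have to be made, C1-C8 has to be broken, and C7-O4 drops to a single bond. A carbon-carbon bond forms, a carbon-oxygen bond forms, a carbon-carbon bond breaks and a carbon-oxygen double bond becomes a single bond: this pattern the step shares with the other members of its class, steps that start from two molecules, all from a public data set, all recomputed alike. The class takes in which changing bonds share an atom and leaves out all else in a structure; in size the members go up to 10 non-hydrogen atoms.

Start with the two molecules. The one on the left is formic acid: C7 carries a hydrogen and a hydroxyl group and is double-bonded to O4. The one on the right is a ketone with a terminal alkyne. Its carbonyl carbon C1 bears a methyl group and the carbonyl oxygen, and its third neighbour is C8, the inner carbon of the carbon-carbon triple bond, whose terminal carbon carries a hydrogen. Four atoms take part, C7 and O4 from the acid and C1 and C8 from the ketone, and at the saddle point these reacting atoms form a ring of four atoms. The product is one molecule made from the two. In it C7 bears a hydrogen, the hydroxyl group, O4 and the alkynyl carbon C8, while O4 bridges C7 and C1, and C1 is now the carbonyl carbon of an ester group.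

On geometries from B3LYP-D3(BJ)/def2-SVP throughout: electronic energies in the gas phase, with barriers from the separated molecules. 56.8 kcal/mol at M06-2X/def2-TZVP, 57.1 kcal/mol at ωB97M-V/def2-TZVP: this step's barrier moves by +0.3 kcal/mol between the two. Of its class 73 steps are computed alike: for them that move has a median of +0.9 kcal/mol, and eight of ten lie between -0.5 kcal/mol and +1.5 kcal/mol: this step lies inside that span. The class's median move, +0.9 kcal/mol, is smaller than the allowance, so it is the allowance that counts; take the barrier at M06-2X/def2-TZVP of a next step computed alike and add the median of its class; the barrier at ωB97M-V/def2-TZVP should lie within 1.4 kcal/mol of that: the sum lay that near in eight of ten or more of the steps counted. Taken as it is, this step's barrier at M06-2X/def2-TZVP misses the one at ωB97M-V/def2-TZVP by 0.3 kcal/mol; once the median is added the distance is 0.6 kcal/mol (the sum: 57.7 kcal/mol): within the allowance; on this step the median added makes the miss larger, not smaller. This step belongs to the 73 steps counted.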